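`N#C[C:4]1=[C:6](C#N)[C@:9]2(c3ccc(F)cc3)[CH:3]=[CH:2][C@H:7]1[CH2:11][CH2:10]2`

Two bonds have to break, C9-C10 and C7-C11, and no new bond has to form between atoms that start out apart: `N#C[C:4]1=[C:6](C#N)[C@:9]2(c3ccc(F)cc3)[CH:3]=[CH:2][C@H:7]1[CH2:11][CH2:10]2>>N#C[c:4]1[c:6](C#N)[c:9](-c2ccc(F)cc2)[cH:3][cH:2][cH:7]1.[CH2:11]=[CH2:10]`. C9 carries the fluorophenyl group, C7 carries a hydrogen, and C4 and C6 each carry a cyano group. C9 and C7 are the bridgeheads, joined by three bridges of two atoms each: C3 and C2, C6 and C4, C10 and C11. With C9-C10 and C7-C11 broken, C10 and C11 leave as ethene, and C11-C10 rises to a double bond. The six-membered ring of C9, C3, C2, C7, C4 and C6 stays behind as a benzene ring, with the two cyano groups on neighbouring atoms and the fluorophenyl group next to them. The step drawn here, read from left to right, is a retro-Diels-Alder loss of an alkene from a bicyclooctadiene to an arene.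

The saddle point and the minima on both sides were optimised at B3LYP-D3(BJ)/def2-SVP in gas phase, and every other level here is a single point on those geometries. How high is the barrier at the geometry's own level? What do the other levels give for the same saddle point, and what do all of them give for the reaction energy? Unless something else is named, an energy here is an electronic energy at B3LYP-D3(BJ)/def2-SVP in the gas phase, and a barrier is counted from the reactant at its lowest located minimum.

The calculation finds a barrier in electronic energy above the reactant at its lowest located minimum at B3LYP-D3(BJ)/def2-SVP in the gas phase that comes to 28.2 kcal/mol. The first single point on these structures gives a barrier in electronic energy above the reactant at its lowest located minimum at B3LYP-D3(BJ)/6-31G(d)//B3LYP-D3(BJ)/def2-SVP in the gas phase that comes to 27.8 kcal/mol. A second single point shows a barrier in electronic energy above the reactant at its lowest located minimum at ωB97X-D/6-311+G(d,p)//B3LYP-D3(BJ)/def2-SVP in the gas phase that comes to 35.6 kcal/mol. The third brings a barrier in electronic energy above the reactant at its lowest located minimum at ωB97X-D/def2-TZVP//B3LYP-D3(BJ)/def2-SVP in the gas phase that comes to 35.1 kcal/mol.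

Now the two sides of the step: the reactant `N#CC1=C(C#N)[C@]2(c3ccc(F)cc3)C=C[C@H]1CC2` on the left, the arene `N#Cc1cccc(-c2ccc(F)cc2)c1C#N` and ethene `C=C` on the right. The geometry's own level yields a reaction energy in electronic energy between the separate, relaxed molecules of the two sides at B3LYP-D3(BJ)/def2-SVP in the gas phase that comes to -0.8 kcal/mol. The first single point yields a reaction energy in electronic energy between the separate, relaxed molecules of the two sides at B3LYP-D3(BJ)/6-31G(d)//B3LYP-D3(BJ)/def2-SVP in the gas phase that comes to -1.1 kcal/mol. The second gives a reaction energy in electronic energy between the separate, relaxed molecules of the two sides at ωB97X-D/6-311+G(d,p)//B3LYP-D3(BJ)/def2-SVP in the gas phase that comes to 3.1 kcal/mol. The third gives a reaction energy in electronic energy between the separate, relaxed molecules of the two sides at ωB97X-D/def2-TZVP//B3LYP-D3(BJ)/def2-SVP in the gas phase that comes to 0.9 kcal/mol.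

Each single-point barrier can now be set against the barrier of the geometry's own level. For the first of the three, in electronic energy in the gas phase, the change from B3LYP-D3(BJ)/def2-SVP to B3LYP-D3(BJ)/6-31G(d)//B3LYP-D3(BJ)/def2-SVP moves the barrier, counted from the reactant at its lowest located minimum, by 0.4 kcal/mol, which counts as about the same. For the second, in electronic energy in the gas phase, the change from B3LYP-D3(BJ)/def2-SVP to ωB97X-D/6-311+G(d,p)//B3LYP-D3(BJ)/def2-SVP raises the barrier, counted from the reactant at its lowest located minimum, by 7.4 kcal/mol. For the third, in electronic energy in the gas phase, the change from B3LYP-D3(BJ)/def2-SVP to ωB97X-D/def2-TZVP//B3LYP-D3(BJ)/def2-SVP raises the barrier, counted from the reactant at its lowest located minimum, by 6.9 kcal/mol.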